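Both paths start from one molecule, `C[C:6]([CH3:10])([CH2:3]CC#N)[N+:4](=[O:2])[O-:8]`. Its carbon C6 carries a nitro group through N4, two methyl groups and a chain that ends in a cyano group. The chain has two methylene carbons, and C3 is the one bonded to C6. The two methyl groups hold six hydrogens between them, and C3 holds two. Both paths cut C6-N4, both pass a hydrogen from a neighbour of C6 to the nitro oxygen O8, and both give `O=NO` as the small product.

What, then, separates them? Only the carbon that gives up its hydrogen, and with it the place of the new double bond.

On the methyl hydrogen path, the reaction as drawn is `C[C:6](CCC#N)([CH3:10])[N+:4](=[O:2])[O-:8]>>C[C:6](CCC#N)=[CH2:10].[N:4](=[O:2])[OH:8]`. The travelling atom is H10, on the methyl carbon C10. H10-O8 forms, and H10-C10 and C6-N4 break. C10-C6 rises to a double bond. The alkene left behind is `[CH2:10]=[C:6](C)CCC#N`, where C10 carries two hydrogens and C6 keeps one methyl group and the chain.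

On the methylene hydrogen path, the reaction as drawn is `C[C:6](C)([CH2:3]CC#N)[N+:4](=[O:2])[O-:8]>>C[C:6](C)=[CH:3]CC#N.[N:4](=[O:2])[OH:8]`. Here the travelling atom is H3, on C3. H3-O8 forms, and H3-C3 and C6-N4 break. C3-C6 rises to a double bond. The alkene left behind is `C[C:6](C)=[CH:3]CC#N`, where C6 keeps both methyl groups and C3 keeps one hydrogen and the rest of the chain.

Three questions are open. Where do the atoms stand at each saddle point? How high is each barrier? And in what do the two transition states differ? Wherever bonds are graded below, by bond order is meant the Wiberg bond order in the IAO basis, at B3LYP-D3(BJ)/def2-SVP.

Where do the atoms stand? On the way from `C[C:6]([CH3:10])([CH2:3]CC#N)[N+:4](=[O:2])[O-:8]` to the methyl hydrogen products, the optimised saddle point shows lengths of 1.26 Å for H10-O8 and 1.37 Å for H10-C10 and 2.27 Å for C6-N4 at the transition state of the methyl hydrogen path. Its counterpart shows lengths of 1.25 Å for H3-O8 and 1.37 Å for H3-C3 and 2.28 Å for C6-N4 at the transition state of the methylene hydrogen path.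

How high are these two saddle points? For all the energies from here on, unless the sentence names something else, read every energy as electronic energy at ωB97M-V/def2-TZVP on geometries from B3LYP-D3(BJ)/def2-SVP in the gas phase and every barrier as measured from the reactant at its lowest located minimum. Both barriers now come from the calculation side by side: the barrier in electronic energy above the reactant at its lowest located minimum at ωB97M-V/def2-TZVP//B3LYP-D3(BJ)/def2-SVP in the gas phase on the methyl hydrogen path, 45.7 kcal/mol, and that on the methylene hydrogen path, 44.8 kcal/mol, are about the same.

Does that gap name a path? Set out as a single number, the barrier in electronic energy above the reactant at its lowest located minimum at ωB97M-V/def2-TZVP//B3LYP-D3(BJ)/def2-SVP in the gas phase of the methylene hydrogen path and that of the methyl hydrogen path lie 0.9 kcal/mol apart, which counts as about the same. On that basis, the methylene hydrogen path and the methyl hydrogen path lie too close to name a winner.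

What, then, of the transition states themselves? Taken bond by bond, the two paths are about the same in the C6-N4 distance, the mean share of their change in bond order that the three forming and breaking bonds have made and the synchronicity, all at the transition state. Their place along the reaction coordinate comes next, and here the transition state is late in both paths. Within the methylene hydrogen path, the travelling hydrogen stands between two partners, and for these two bonds H3-C3 and H3-O8 are about equally far along at the transition state of the methylene hydrogen path.

How do the two sides of each reaction compare once the molecules have parted? For the two alkenes with their common partner, the reaction energy in electronic energy between the separate, relaxed molecules of the two sides at ωB97M-V/def2-TZVP//B3LYP-D3(BJ)/def2-SVP in the gas phase on the methyl hydrogen path, 22.1 kcal/mol, and that on the methylene hydrogen path, 21.5 kcal/mol, are about the same.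

One pair of barriers remains, taken from the calculation that supplied the geometries: the barrier in electronic energy above the reactant at its lowest located minimum at B3LYP-D3(BJ)/def2-SVP in the gas phase on the methyl hydrogen path, 43.0 kcal/mol, is higher than that on the methylene hydrogen path, 41.9 kcal/mol.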